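`COC(=O)[c:2]1o[cH:9][cH:4][cH:1]1.CC(=O)OC[CH:5]=[O:8]`

Notes to self on this one: two bonds have to be made, C9-C5 and C2-O8, in `COC(=O)[c:2]1o[cH:9][cH:4][cH:1]1.CC(=O)OC[CH:5]=[O:8]>>COC(=O)[C@@:2]12O[C@@H:9]([CH:4]=[CH:1]1)[C@H:5](COC(C)=O)[O:8]2`. No bond breaks as drawn. The other drawn changes are in the bonds that stay: C1-C2 and C9-C4 each drop to a single bond, C4-C1 rises to a double bond, and C5-O8 drops to a single bond.

The step drawn here, read from left to right, is a hetero-Diels-Alder reaction of a diene with a heterodienophile.

Now the partners. `COC(=O)[c:2]1[cH:1][cH:4][cH:9]o1` is a five-membered ring with one oxygen, and C2 and C9 are the two ring carbons bonded to that oxygen. The ester group stands on C2. `CC(=O)OC[CH:5]=[O:8]` has its aldehyde carbon C5 double-bonded to O8, and the acetoxymethyl group stands on C5. In the product `COC(=O)[C@:2]12[CH:1]=[CH:4][C@H:9](O1)[C@H:5](COC(C)=O)[O:8]2`, C2 carries the ester group, the ring oxygen, C1 and O8, while C9 is bonded to C5.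

At the saddle point the reacting atoms form a ring of six atoms, and this is the exo saddle point, with acetoxymethyl as the reference group. That saddle point and the minima on both sides were optimised at B3LYP-D3(BJ)/def2-SVP. Every other level here is a single point on those structures.

How high is the saddle point above the two separated molecules? What is the energy of the whole step? And how far does each answer differ from level to level?

Unless something else is named, an energy here is an electronic energy at B3LYP-D3(BJ)/def2-SVP in the gas phase and a barrier is counted from the separated molecules. On the optimised structures the calculation gives a 22.0 kcal/mol barrier at B3LYP-D3(BJ)/def2-SVP in the gas phase, in electronic energy, above the separated molecules. For the whole step there is a 7.6 kcal/mol reaction energy at B3LYP-D3(BJ)/def2-SVP in the gas phase, in electronic energy, between the separate, relaxed molecules of the two sides.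

These two numbers are my reference for everything below. Five other levels remain, taken by name: two share the reference basis set, and the other three share a different one.

First comes a single point whose level name differs from the reference by one suffix: it yields a 30.9 kcal/mol barrier at B3LYP/def2-SVP//B3LYP-D3(BJ)/def2-SVP in the gas phase, in electronic energy, above the separated molecules. The whole step comes out with a 16.5 kcal/mol reaction energy at B3LYP/def2-SVP//B3LYP-D3(BJ)/def2-SVP in the gas phase, in electronic energy, between the separate, relaxed molecules of the two sides. Set against B3LYP-D3(BJ)/def2-SVP, B3LYP/def2-SVP//B3LYP-D3(BJ)/def2-SVP raises the barrier, counted from the separated molecules, by 8.9 kcal/mol; both barriers are in electronic energy in the gas phase.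

Next, on the reference basis set again, the saddle point stands at a 23.5 kcal/mol barrier at ωB97X-D/def2-SVP//B3LYP-D3(BJ)/def2-SVP in the gas phase, in electronic energy, above the separated molecules. The step carries a 3.3 kcal/mol reaction energy at ωB97X-D/def2-SVP//B3LYP-D3(BJ)/def2-SVP in the gas phase, in electronic energy, between the separate, relaxed molecules of the two sides. Set against B3LYP-D3(BJ)/def2-SVP, ωB97X-D/def2-SVP//B3LYP-D3(BJ)/def2-SVP raises the barrier, counted from the separated molecules, by 1.5 kcal/mol; both barriers are in electronic energy in the gas phase.

Now the change of basis set: the single point there yields a 23.0 kcal/mol barrier at PBE0-D3(BJ)/def2-TZVP//B3LYP-D3(BJ)/def2-SVP in the gas phase, in electronic energy, above the separated molecules. For the step I note a 5.3 kcal/mol reaction energy at PBE0-D3(BJ)/def2-TZVP//B3LYP-D3(BJ)/def2-SVP in the gas phase, in electronic energy, between the separate, relaxed molecules of the two sides. Set against B3LYP-D3(BJ)/def2-SVP, PBE0-D3(BJ)/def2-TZVP//B3LYP-D3(BJ)/def2-SVP moves the barrier, counted from the separated molecules, by 1.0 kcal/mol: the two values count as about the same; both barriers are in electronic energy in the gas phase.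

Then, on the same structures again, the computed saddle point stands at a 26.6 kcal/mol barrier at M06-2X/def2-TZVP//B3LYP-D3(BJ)/def2-SVP in the gas phase, in electronic energy, above the separated molecules. The step comes with a 6.1 kcal/mol reaction energy at M06-2X/def2-TZVP//B3LYP-D3(BJ)/def2-SVP in the gas phase, in electronic energy, between the separate, relaxed molecules of the two sides. Set against B3LYP-D3(BJ)/def2-SVP, M06-2X/def2-TZVP//B3LYP-D3(BJ)/def2-SVP raises the barrier, counted from the separated molecules, by 4.6 kcal/mol; both barriers are in electronic energy in the gas phase.

My list closes with one more single point, which yields a 24.5 kcal/mol barrier at ωB97M-V/def2-TZVP//B3LYP-D3(BJ)/def2-SVP in the gas phase, in electronic energy, above the separated molecules. For the whole step I write down a 3.6 kcal/mol reaction energy at ωB97M-V/def2-TZVP//B3LYP-D3(BJ)/def2-SVP in the gas phase, in electronic energy, between the separate, relaxed molecules of the two sides. Set against B3LYP-D3(BJ)/def2-SVP, ωB97M-V/def2-TZVP//B3LYP-D3(BJ)/def2-SVP raises the barrier, counted from the separated molecules, by 2.5 kcal/mol; both barriers are in electronic energy in the gas phase.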